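`CCOC(=O)[N-:5]/[N+:9](C)=[N:1]/C.C[CH:4]=[CH2:7]>>CCOC(=O)[N:5]1[N:9](C)[N:1](C)[CH2:7][C@@H:4]1C`

`COC(=O)C[N-:5]/[N+:9](C)=[N:1]/C.C[CH:4]=[CH2:7]>>COC(=O)C[N:5]1[N:9](C)[N:1](C)[CH2:7][C@@H:4]1C`

Taken from left to right as drawn, the one reaction is a 1,3-dipolar cycloaddition of an azimine to an alkene and so is the other.

Same in the ethoxycarbonyl member and the (methoxycarbonyl)methyl member: the alkene on the left-hand side, with C4 bearing the methyl group and C7 as a methylene end, and the three-nitrogen chain N5, N9, N1 of the azimine, where N1 and N9 each carry a methyl group. The left-hand side of each reaction holds two separate molecules, the azimine and the alkene. The azimine is drawn with a formal negative charge on N5, a formal positive charge on N9 and a double bond N1-N9. The right-hand side is one molecule, a five-membered ring running N5, N9, N1, C7, C4, with no formal charges left. Its new bonds are N1-C7 and N5-C4. N1-N9 drops to a single bond, and C7-C4 drops to a single bond. The one group changed sits on N5. In the ethoxycarbonyl member, N5 bears the ester carbonyl carbon directly. In the (methoxycarbonyl)methyl member, N5 bears a methylene carbon, and the ester carbonyl carbon stands one atom further off. On the right-hand side each group is still on N5, now a ring nitrogen bonded to C4 and N9.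

Which member has the lower, that is the more negative, reaction energy is said only for differences above 1.0 kcal/mol; the four numbers rest on the structures optimised at B3LYP-D3(BJ)/def2-SVP; neither the kind of energy nor the medium changes: each number is an electronic reaction energy in the gas phase; either member's reaction energy is a difference between the separate, relaxed molecules of the two sides: right-hand side less left-hand side.

At M06-2X/def2-TZVP the ethoxycarbonyl member shows a reaction energy of -49.6 kcal/mol, the (methoxycarbonyl)methyl member one of -32.6 kcal/mol, so that the ethoxycarbonyl member lies 17.0 kcal/mol lower.

The reaction energies at ωB97M-V/def2-TZVP are -51.3 kcal/mol (the ethoxycarbonyl member) and -34.0 kcal/mol (the (methoxycarbonyl)methyl member); the difference comes to 17.3 kcal/mol, and the lower value belongs to the ethoxycarbonyl member.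

The (methoxycarbonyl)methyl member's reaction energy less the ethoxycarbonyl member's equals the energy of an exchange on paper, in which the (methoxycarbonyl)methyl member's reaction runs forwards and the ethoxycarbonyl member's backwards.

Putting ωB97M-V/def2-TZVP in place of M06-2X/def2-TZVP shifts the ethoxycarbonyl member's reaction energy by -1.7 kcal/mol and the (methoxycarbonyl)methyl member's by -1.4 kcal/mol; the difference between the two changes by 0.3 kcal/mol, from +17.0 kcal/mol to +17.3 kcal/mol.

In this class, where 289 pairs of 214 reactions are counted, by size, reaction energies shift by 2.0 kcal/mol in the median and differences change by 0.4 kcal/mol; eight in ten differences change by no more than 0.7 kcal/mol; for the 215 pairs that can be ranked at M06-2X/def2-TZVP, the ranking at ωB97M-V/def2-TZVP is the same in 208, reversed in none and too close to call in 7; that count includes this pair.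

For a pair of the class that was not counted, no correction is applied: the difference at M06-2X/def2-TZVP is taken over at ωB97M-V/def2-TZVP, and eight times out of ten that misses by 0.7 kcal/mol or less; of the 215 ranked pairs the ranking survives in 208; single reaction energies are shifted at least twice as much, 2.0 kcal/mol against 0.4 kcal/mol in the median; whether either level is right in itself, these counts do not say.

For this pair the rule is off by 0.3 kcal/mol, a miss within the 0.7 kcal/mol that covers eight pairs in ten; the ranking is the same both times: the ethoxycarbonyl member lies lower at M06-2X/def2-TZVP and at ωB97M-V/def2-TZVP.

How often such an estimate holds was counted on some computed cases of the class; for further cases it may hold less often.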